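Let us put on the board what the forecaster could see, and what stayed hidden. It could see the drawn reaction, `OCC1C[O:4][CH2:6]1>>[H][H].OC[C@H]1C[O+:4]=[C-:6]1`, the list of bonds that change, and the question asked. It had no energy, no length and no bond order from any calculation.

We read the drawing ourselves. The reactant `OCC1C[O:4][CH2:6]1` is a four-membered ring ether with a hydroxymethyl group on the ring carbon opposite the oxygen. C6 is a ring carbon bonded to O4, and it carries H6a and H6b. In this step C6-H6a breaks, C6-H6b breaks, and H6a-H6b forms, so dihydrogen leaves from a single carbon. What remains is `OC[C@@H]1[C-:6]=[O+:4]C1`, drawn with a negative formal charge on C6 and a positive one on O4, and there O4-C6 rises to a double bond. The ring stays closed and the hydroxymethyl group keeps all its bonds. The three reacting atoms, C6, H6a and H6b, form a three-membered ring at the saddle point.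

Now the forecast. The forecaster reasoned that giving up two bonds to hydrogen for only one new bond should be costly. It reasoned that the product, a divalent carbon in a small ring, would lie high above the ether even with help from the lone pair on the neighbouring oxygen. From this it expected a very high barrier. The forecaster argued that such a costly step should put the transition state close to the product side, so it guessed a late one. It therefore expected the bond between the two hydrogens to be close to its final length at the saddle point. The forecaster thought the two hydrogens would depart unequally, and it pictured H6a as the one that would be stretched further from C6.

We turn to the geometry that the calculation gives. In the ether we start from a C6-H6a distance of 1.11 Å at the reactant end of the path and a C6-H6b distance of 1.11 Å. The saddle point shows lengths of 0.98 Å for H6a-H6b and 1.85 Å for C6-H6a and 1.25 Å for C6-H6b at the transition state. For the two bonds from carbon to hydrogen, C6-H6b at the transition state, 1.25 Å, is shorter than C6-H6a, 1.85 Å. The departing molecule ends with an H6a-H6b distance of 0.77 Å at the product end of the path.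

How far have the bonds changed at that point? A word on definitions: charges are IAO charges and bond orders are Wiberg bond orders in the IAO basis, at B3LYP-D3(BJ)/def2-SVP. By this count, H6a-H6b has made 37% of its change in bond order at the transition state, and C6-H6a has made 48% of its change in bond order. For the other hydrogen, C6-H6b has made 39% of its change in bond order. As an overall figure, the three forming and breaking bonds have made 41% of their change in bond order on average. The ring oxygen takes part too, and the calculation gives O4-C6 with a bond order of 1.22. On the course of the path, along the path the bonds change in one stage.

The charges on the two hydrogens deserve a corner of the board. The calculation puts 0.12 e on H6a at the reactant end of the path and 0.11 e on H6b. At the saddle point we find -0.09 e on H6a at the transition state and 0.15 e on H6b.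

Now we come to the energies. A word on the convention: energies are given in electronic energy at ωB97M-V/def2-TZVP//B3LYP-D3(BJ)/def2-SVP in the gas phase, unless something else is named, and a barrier is counted from the minimum at the reactant end of the path. With three functionals on one geometry, the same saddle point gives a barrier in electronic energy above the minimum at the reactant end of the path in the gas phase of 86.8 kcal/mol at B3LYP-D3(BJ)/def2-SVP, 93.4 kcal/mol at M06-2X/def2-TZVP and 90.5 kcal/mol at ωB97M-V/def2-TZVP. The step as a whole comes with a reaction energy of 72.3 kcal/mol in electronic energy between the minima at the two ends of the path at ωB97M-V/def2-TZVP//B3LYP-D3(BJ)/def2-SVP in the gas phase.

That leaves the guesses, one at a time. On the height of the climb, the blind forecast of 88.0 kcal/mol for the barrier in electronic energy above the minimum at the reactant end of the path at ωB97M-V/def2-TZVP//B3LYP-D3(BJ)/def2-SVP in the gas phase came out 2.5 kcal/mol too low. On where the saddle point sits along the path, the blind forecast that the transition state would be late does not hold: this is a central transition state. On the new bond, the blind forecast of 0.98 Å for H6a-H6b at the transition state came out exactly right, which counts as a hit. On the stretched bond from carbon, the forecast of 1.50 Å for C6-H6a came out 0.35 Å too short.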